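Question: what does the step `C=[C:3]([N:5]=[C:7]=O)[CH2:8]C>>C=[C:3]=[N:5][C:7](=O)[CH2:8]C` do to its atoms, and what margin does a further step of its class need on its barrier? In the reactant, C3 carries a methylene end through a double bond, an ethyl group through C8, and the isocyanate group through N5. In this step, as in every member of its class, a carbon-carbon bond forms, a carbon-carbon bond breaks, a carbon-nitrogen single bond becomes a double bond and a carbon-nitrogen double bond becomes a single bond; the members are steps that start from one molecule, all from two public data sets and recomputed here. Membership goes by the changing bonds and by which of them share an atom, not by what else the molecule bears; the largest member has 10 non-hydrogen atoms. The reactant `C=[C:3]([CH2:8]C)[N:5]=[C:7]=O` is an alkenyl isocyanate. C8 is the methylene carbon of the ethyl group and bears a methyl group. N5 carries no hydrogen and links C3 to C7. C7 is the carbon of the isocyanate group, double-bonded to N5 and to oxygen. In the step, C8-C3 breaks and the new bond C8-C7 forms. C3-N5 rises to a double bond, and N5-C7 drops to a single bond. At the saddle point, the reacting atoms C3, N5, C7 and C8 form a ring of four atoms. The product `C=[C:3]=[N:5][C:7](=O)[CH2:8]C` is a ketenimine with an acyl group on nitrogen: C3 now has a double bond to the methylene end and a double bond to N5, and C7 is a carbonyl carbon bearing N5 and the ethyl group. Measured from the minimum at the reactant end of the path, the two barriers share one level, B3LYP-D3(BJ)/def2-SVP in the gas phase, which also gave geometries and harmonic frequencies; in this class one molecule passes through the saddle point. To the electronic barrier is added the change in zero-point energy, the energy that a molecule's vibrations keep even at absolute zero. A correction of -3.5 kcal/mol leads from this step's barrier of 95.1 kcal/mol in electronic energy to 91.6 kcal/mol with zero-point energy. The class is counted over 139 steps: their median correction is -2.6 kcal/mol, and four in five of them fall between -3.7 kcal/mol and -1.7 kcal/mol; the step told here lies inside that range. An estimate for a further step of the class: its electronic barrier with 2.6 kcal/mol taken off, give or take 1.1 kcal/mol; at least four counted steps in five bear that out. Tried on this step: 95.1 kcal/mol with 2.6 kcal/mol taken off comes to 92.5 kcal/mol; the calculation gives 91.6 kcal/mol: 0.9 kcal/mol off, inside the margin.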